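`C[Si](C)(C)[N:5]=[N+:1]=[N-:4].C[C:6](C#N)=[CH2:7]`

A trimethylsilyl group sits on N5, the nitrogen at one end of the azide chain, while a methyl group and a cyano group sit on C6 of the alkene, and C7 at the other end of that alkene is a methylene carbon: `C[Si](C)(C)[N:5]=[N+:1]=[N-:4].C[C:6](C#N)=[CH2:7]>>C[Si](C)(C)[N:5]1[N:1]=[N:4][CH2:7][C@@:6]1(C)C#N`.

The step drawn here, read from left to right, is a 1,3-dipolar cycloaddition of an azide to an alkene.

The azide `C[Si](C)(C)[N:5]=[N+:1]=[N-:4]` is an unbranched chain of three nitrogens, N5, N1 and N4, with silicon bonded to N5, a formal plus charge on N1 and a formal minus charge on N4. The alkene `[CH2:7]=[C:6](C)C#N` is a nitrile with four carbons, and its carbon-carbon double bond runs between C6 and C7. The product `C[C@@:6]1(C#N)[CH2:7][N:4]=[N:1][N:5]1[Si](C)(C)C` is one molecule holding every atom of both partners, built round a five-membered ring of N5, N1, N4, C7 and C6. Two new bonds close that ring: N5-C6 joins the silylated nitrogen to the carbon bearing the methyl and cyano groups, and N4-C7 joins the other end of the azide to the methylene carbon. N5-N1 drops to a single bond, and C6-C7 drops to a single bond. The ring's one double bond lies between N1 and N4, and the product side carries no formal charges. C6 bears four different groups in the product, and it is drawn with one defined configuration.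

Electronic energies in the gas phase are used throughout; by reaction energy is meant the difference between the separate, relaxed molecules of the two sides; only the level of the energy changes: the geometries are those of B3LYP-D3(BJ)/def2-SVP. This step's reaction energy reads -17.9 kcal/mol at B3LYP-D3(BJ)/def2-SVP and -11.0 kcal/mol at B3LYP-D3(BJ)/def2-TZVP; that is a shift of +6.9 kcal/mol. In this class, with 636 steps counted, the median shift is +6.8 kcal/mol, with eight of ten between +6.1 kcal/mol and +8.1 kcal/mol; among those counted, this step lies inside that span. Given a further step of the class, add 6.8 kcal/mol to its reaction energy at B3LYP-D3(BJ)/def2-SVP to estimate the one at B3LYP-D3(BJ)/def2-TZVP, usually to within 1.3 kcal/mol, as far as that span reaches from the median; what the margin covers is the shift's spread among the counted steps, not the error of either level. Worked on this step, -17.9 kcal/mol plus 6.8 kcal/mol makes -11.1 kcal/mol; the value computed at B3LYP-D3(BJ)/def2-TZVP is -11.0 kcal/mol, a gap of 0.1 kcal/mol, inside the margin.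

How often such an estimate holds was counted on some computed cases of the class; for further cases it may hold less often.

B3LYP-D3(BJ)/def2-TZVP puts this step's reaction energy too high: on the same geometries ωB97M-V/def2-TZVP gives -21.0 kcal/mol.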